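In `[F:1][C:9][F:6].CCO[C:7]#[C:5]CC>>CCO[C:7]1=[C:5](CC)[C@:9]1([F:1])[F:6]`, which bonds have to be made, C9-C5 and C9-C7 among them, and does any bond have to be broken?

The step drawn here, read from left to right, is an addition of a singlet carbene to an alkyne (a cyclopropene forms).

Two bonds have to be made, C9-C5 and C9-C7, and no pair of atoms bonded on the left side is parted on the right. Start with the two partners. One partner is difluorocarbene: a single carbon, C9, with two neighbours, F1 and F6. The other partner is an alkyne whose triple bond joins C5 and C7. C7 bears the oxygen of an ethoxy group, and C5 bears an ethyl group through that group's methylene carbon. On the right stands one molecule, which holds every atom of both partners. C9, C5 and C7 form a three-membered ring there, closed by the two new bonds. C5-C7 is drawn in that ring as a double bond. C9 is bonded to four atoms in the product, F1 and F6 among them, and it is the one saturated ring atom. C5 and C7 each have three neighbours. No hydrogen stands on any of the three ring atoms.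

Each reaction energy is taken between the separate, relaxed molecules of the two sides; electronic energies in the gas phase are used throughout; one set of geometries, optimised at B3LYP-D3(BJ)/def2-SVP, serves both levels.

The reaction energy of this step is -65.3 kcal/mol at B3LYP-D3(BJ)/def2-SVP, -58.3 kcal/mol at B3LYP-D3(BJ)/def2-TZVP; that is a shift of +7.0 kcal/mol.

Within the class, over 239 counted steps, the same change of level shifts the reaction energy by +8.1 kcal/mol in the median, by +6.8 kcal/mol to +9.2 kcal/mol in eight of ten; among those counted, this step lies inside that span.

For a further step in this class, the reaction energy at B3LYP-D3(BJ)/def2-TZVP is estimated as the one at B3LYP-D3(BJ)/def2-SVP plus 8.1 kcal/mol, allowing 1.3 kcal/mol, as far as that span reaches from the median; what the margin covers is the shift's spread among the counted steps, not the error of either level.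

On this step: -65.3 kcal/mol plus 8.1 kcal/mol gives -57.2 kcal/mol, where B3LYP-D3(BJ)/def2-TZVP gives -58.3 kcal/mol, a gap of 1.1 kcal/mol, inside the margin.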